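`CCC(C)(C)[C:1]#[CH:7].Cl[B:5](Cl)[Cl:3]>>CCC(C)(C)/[C:1](=[CH:7]/[Cl:3])[B:5](Cl)Cl`

`CC(C)(OC(F)(F)F)[C:1]#[CH:7].Cl[B:5](Cl)[Cl:3]>>CC(C)(OC(F)(F)F)/[C:1](=[CH:7]/[Cl:3])[B:5](Cl)Cl`

The two reactions shown share their class: either one, taken from left to right as drawn, is a haloboration of an alkyne, boron and the halogen adding to one side over four centres.

The single change between the two structures is one group: the ethyl member carries an ethyl group where the trifluoromethoxy member carries a trifluoromethoxy group, bound through its oxygen atom. On the left-hand side of each reaction stand two molecules: a terminal alkyne, with a triple bond between C1 and C7, and boron trichloride, in which B5 holds three chlorine atoms, Cl3 among them. On the right-hand side stands one molecule that contains all the atoms of those two. It has two bonds that the left-hand side lacks, C1-B5 and C7-Cl3. The bond B5-Cl3 is gone. C1-C7, a triple bond on the left-hand side, is drawn as a double bond on the right-hand side. B5, with two chlorine atoms, is now a substituent on C1, and C7 bears Cl3 and one hydrogen atom. The changed group stands on none of these atoms. It sits on the carbon next to C1, a carbon that also bears two methyl groups. That carbon separates the group from C1 on both sides of each reaction.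

Which member has the lower, that is the more negative, reaction energy is said only for differences above 1.0 kcal/mol; a reaction energy is, for both members, the difference between the separate, relaxed molecules of the two sides, left-hand side subtracted from right-hand side; the level B3LYP-D3(BJ)/def2-SVP and electronic energy are common to the four reaction energies; in the solvent model no structure is relaxed again: reactants and products stand as optimised in the gas phase.

Taken in the gas phase, the reaction energy is -18.7 kcal/mol in the ethyl member's case and -21.6 kcal/mol in the trifluoromethoxy member's, so that the trifluoromethoxy member lies 2.9 kcal/mol lower.

For the reaction energy in a conductor-like polarizable continuum model of toluene the calculation returns -18.2 kcal/mol for the ethyl member and -20.8 kcal/mol for the trifluoromethoxy member; the two differ by 2.6 kcal/mol, with the trifluoromethoxy member the lower.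

Subtracting the ethyl member's reaction energy from the trifluoromethoxy member's gives the energy of a formal exchange: the trifluoromethoxy member's reaction forwards, the ethyl member's backwards.

From the gas phase to the conductor-like model of toluene, +0.5 kcal/mol is the shift of the ethyl member's reaction energy and +0.8 kcal/mol that of the trifluoromethoxy member's; that takes the difference from -2.9 kcal/mol to -2.6 kcal/mol: a change of 0.3 kcal/mol.

For 33 pairs from 38 reactions of the class, one reaction energy shifts by 0.7 kcal/mol and a pair's difference by 0.2 kcal/mol (median sizes); in eight pairs out of ten the difference changes by 0.4 kcal/mol at most; for the 23 pairs that can be ranked in the gas phase, the ranking in the conductor-like model of toluene is the same in 23, reversed in none and too close to call in none; this pair is part of that count.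

Looking ahead to the next pair of this class, estimate the difference in the conductor-like model of toluene by the one in the gas phase; eight times out of ten the two lie within 0.4 kcal/mol; of the 23 ranked pairs the ranking survives in 23; the 0.2 kcal/mol of a difference compares with 0.7 kcal/mol for a reaction energy on its own: at least double; whether the continuum model is right in itself, these counts do not say.

For this pair the rule is off by 0.3 kcal/mol, a miss within the 0.4 kcal/mol that covers eight pairs in ten; the ranking is the same both times: the trifluoromethoxy member lies lower in the gas phase and in the conductor-like model of toluene.

How often such an estimate holds was counted on some computed cases of the class; for further cases it may hold less often.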